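I want the bonds first, the one that forms and the one that breaks. `[Pd:6](<-[P:1](c1ccccc1)(C)C)([C@H:5](C(OC)=O)[CH2:4]c1cccc(Cl)c1C(=O)NCCSCc1c(c(ccc1)O)O)[Cl:3]>>[PdH:6]<-1([Cl:3])(<-[P:1](C)(c2ccccc2)C)<-[CH:5](C(=O)OC)=[CH:4]1c1cccc(c1C(=O)NCCSCc1c(O)c(O)ccc1)Cl` By the drawing, Pd6-H4 forms, and C4-H4 breaks; C4 joins Pd6 as part of the bound alkene. In kind, the step is a beta-hydride elimination at palladium. In the starting complex Pd6 holds dimethylphenylphosphine and chloride. Both energies and geometries were produced by OrbMol v2, which is a neural network potential. At the start H4 and C4 are held by Pd6 in an agostic contact that is not drawn. At the start C5 stands across Pd6 from P1, at the end the former H4 from Cl3; forms with the ligands rearranged were left out. At the end the two groups on the bound alkene stand on opposite sides of the double bond. I read the groups now. The ester sits on C5. The aryl ring sits on C4. That ring holds the amide beside its point of attachment, with the chloride next to the amide. An arm runs from the amide through a sulfur atom to a catechol ring. I watch the four-membered ring of Pd6, C5, C4 and H4.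

The forecaster had the drawing, the kind of step and a note on the starting form, and no number. It reasoned that the agostic contact had already paid much of the cost of bringing the hydrogen to the metal, leaving a short slide inside the four-membered ring. It took C5 opposite P1 for a poor pairing of two strong donors, one that loosened Pd6-C5 and pushed it towards a side-on hold, and it liked H4 arriving opposite the weakly donating chloride. Against that it weighed the ester on C5, which tightened the metal-carbon bond, and the aryl group on C4, whose chloride and amide groups crowded the metal even as the ring helped the new alkene. It set the thioether-catechol arm aside as remote. It judged the neutral metal a weak electrophile and the hydride-alkene product uphill. It therefore placed the transition state late, with Pd6-H4 almost formed and C4-H4 well stretched, over a small barrier.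

Now the calculation. I check the moving hydrogen first. C4-H4 is 1.22 Å in the first minimum and 1.68 Å at the saddle. On C4-H4 at the saddle the forecaster gave 1.47 Å, which is 0.21 Å too short. Pd6-H4 is 1.55 Å in the transition state and 1.53 Å in the second minimum. The guess for Pd6-H4 at the saddle point, 1.61 Å, turned out 0.06 Å too long. Then I go round the core. In the first minimum Pd6-C4 is 2.28 Å, at the transition state 2.23 Å. At the transition state Pd6-C5 measures 2.14 Å; it is 2.04 Å in the first minimum and 2.23 Å in the second minimum. C5-C4 passes from 1.49 Å in the first minimum to 1.41 Å in the transition state and to 1.37 Å in the second minimum. Pd6-Cl3 runs from 2.31 Å in the first minimum to 2.37 Å in the transition state and to 2.41 Å in the second minimum. Pd6-P1 is 2.33 Å in the first minimum, 2.29 Å in the transition state and 2.25 Å in the second minimum. OrbMol v2 aims to copy ωB97M-V/def2-TZVPD; a small network trained at this level on similar steps corrected the electronic energies. I turn to the energies now. Numbers mean gas-phase electronic energy, counted from the first minimum. I read a climb of 3.4 kcal/mol to the saddle point. The barrier is that of a single starting conformer. The guess of 6.0 kcal/mol for the barrier turned out 2.6 kcal/mol too high. End minus start comes to 0.9 kcal/mol, and the two count as level. One barrier of the step, forward or back, is near the error of the method. Zero-point energy is left out of the electronic energies, and a hydrogen moves in this step.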